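`C[C:2](=O)[O:5]/[CH:1]=[N:8]/c1ccc(C#N)cc1`

The acetyl group sits on O5, and O5 sits on C1, a carbon with one hydrogen that is double-bonded to N8. N8 carries a benzene ring with a cyano group para to it. The reaction as drawn is `C[C:2](=O)[O:5]/[CH:1]=[N:8]/c1ccc(C#N)cc1>>C[C:2](=O)[N:8](c1ccc(C#N)cc1)[CH:1]=[O:5]`. N8-C2 forms and O5-C2 breaks. C1-O5 rises to a double bond, and C1-N8 drops to a single bond.

The step drawn here, read from left to right, is a Mumm rearrangement.

What should the climb cost? The forecaster reasoned that N8 would be a poor nucleophile, since its lone pair would be delocalized into a ring bearing the withdrawing cyano group. The forecaster pictured a tight cyclic arrangement in which N8 would approach C2 and O5 would depart on the same side. The forecaster concluded that these two features would push the barrier up.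

Which way should the energy go? The forecaster argued that the step should release energy overall. It reasoned that a carbonyl double bond on C1 would outweigh the weak imine double bond given up. It thought that the nitrogen lone pair would spread over two carbonyls and the aryl ring.

How high is the saddle point? One convention comes first: unless something else is named, an energy here is an electronic energy at ωB97M-V/def2-TZVP on geometries from B3LYP-D3(BJ)/def2-SVP in the gas phase, and a barrier is counted from the reactant at its lowest located minimum. The climb comes out as a barrier of 21.1 kcal/mol in electronic energy above the reactant at its lowest located minimum at ωB97M-V/def2-TZVP//B3LYP-D3(BJ)/def2-SVP in the gas phase. The blind forecast of 36.0 kcal/mol for the barrier in electronic energy above the reactant at its lowest located minimum at ωB97M-V/def2-TZVP//B3LYP-D3(BJ)/def2-SVP in the gas phase lies 14.9 kcal/mol over the calculated value.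

What does that barrier become in other kinds of energy? Zero-point energy is the vibrational energy that a molecule retains even at absolute zero. With this term included, the step shows a barrier of 20.5 kcal/mol in electronic energy with zero-point energy above the reactant at its lowest located minimum at ωB97M-V/def2-TZVP//B3LYP-D3(BJ)/def2-SVP in the gas phase. Enthalpy comes next, with a barrier of 20.1 kcal/mol in enthalpy above the reactant at its lowest located minimum at ωB97M-V/def2-TZVP//B3LYP-D3(BJ)/def2-SVP in the gas phase. Free energy brings a barrier of 21.5 kcal/mol in free energy (harmonic, 1 atm) above the reactant at its lowest located minimum at ωB97M-V/def2-TZVP//B3LYP-D3(BJ)/def2-SVP in the gas phase. Going from electronic energy to free energy (harmonic, 1 atm) at B3LYP-D3(BJ)/def2-SVP in the gas phase moves the barrier, counted from the reactant at its lowest located minimum, by 0.4 kcal/mol, which counts as about the same. The treatment of the low modes yields a barrier of 21.1 kcal/mol in free energy (low modes after Grimme, 1 atm) above the reactant at its lowest located minimum at ωB97M-V/def2-TZVP//B3LYP-D3(BJ)/def2-SVP in the gas phase. With the other standard state, the harmonic treatment comes to a barrier of 21.5 kcal/mol in free energy (harmonic, 1 M) above the reactant at its lowest located minimum at ωB97M-V/def2-TZVP//B3LYP-D3(BJ)/def2-SVP in the gas phase. The low-mode treatment then stands at a barrier of 21.1 kcal/mol in free energy (low modes after Grimme, 1 M) above the reactant at its lowest located minimum at ωB97M-V/def2-TZVP//B3LYP-D3(BJ)/def2-SVP in the gas phase.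

From where is the count made? The minimum at the reactant end of the path is a starting point of its own, and from it the calculation reports a barrier of 20.5 kcal/mol in electronic energy above the minimum at the reactant end of the path at ωB97M-V/def2-TZVP//B3LYP-D3(BJ)/def2-SVP in the gas phase.

Where does the step lead? The path ends with a -13.6 kcal/mol reaction energy in electronic energy between the minima at the two ends of the path at ωB97M-V/def2-TZVP//B3LYP-D3(BJ)/def2-SVP in the gas phase. The separate molecules show a -14.3 kcal/mol reaction energy in electronic energy between the separate, relaxed molecules of the two sides at ωB97M-V/def2-TZVP//B3LYP-D3(BJ)/def2-SVP in the gas phase. The geometry level has a -15.0 kcal/mol reaction energy in electronic energy between the minima at the two ends of the path at B3LYP-D3(BJ)/def2-SVP in the gas phase. The blind forecast of -20.0 kcal/mol for the reaction energy in electronic energy between the separate, relaxed molecules of the two sides at ωB97M-V/def2-TZVP//B3LYP-D3(BJ)/def2-SVP in the gas phase lies 5.7 kcal/mol under the calculated value.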